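Read from the drawn reaction, `[BH3-:7][NH3+:3].C/[N:5]=[CH:1]/c1ccc(Cl)cc1>>[BH2:7][NH2:3].C[NH:5][CH2:1]c1ccc(Cl)cc1`, H3-N5 and H7-C1 have to form, and H3-N3 and B7-H7 have to break. The step drawn here, read from left to right, is a transfer of two hydrogens from an amine borane to an imine. The amine borane `[BH3-:7][NH3+:3]` is a single boron-nitrogen unit with a formal charge at each end: B7 carries the negative charge and three hydrogens, H7 among them, and N3 carries the positive charge and three hydrogens, H3 among them. The imine `C/[N:5]=[CH:1]/c1ccc(Cl)cc1` has its double bond between C1 and N5. N5 bears a methyl group, and C1 bears one hydrogen and a benzene ring with a chlorine atom para to C1. H3 stands on N3 on the left of the arrow and on N5 on the right. H7 stands on B7 on the left and on C1 on the right. The two hydrogens come from neighbouring atoms of the amine borane and end on neighbouring atoms of the imine. Of the three hydrogens on B7, H7 alone is transferred, and of the three on N3, H3 alone; the other two on each atom stay in place. C1-N5 drops to a single bond. B7-N3 is drawn as a single bond on both sides of the arrow, and the formal charges on B7 and N3 are absent on the right. No bond of the methyl group or of the benzene ring changes. New on the right is the secondary amine `C[NH:5][CH2:1]c1ccc(Cl)cc1`, in which N5 now bears the former H3 and C1 now bears two hydrogens, the former H7 one of them; beside it stands the neutral `[BH2:7][NH2:3]`, with two hydrogens on B7 and two on N3. In this class two molecules meet at the saddle point; level, geometries and harmonic frequencies: B3LYP-D3(BJ)/def2-SVP; ideal gases, 298.15 K, 1 atm each; barriers count from the separated molecules. Added here are the changes in zero-point energy and thermal enthalpy and the entropy term, which is minus the temperature times the change in entropy. The barrier goes from 7.1 kcal/mol in electronic energy to 16.2 kcal/mol in free energy: by +9.1 kcal/mol. Two molecules become one unit at the saddle point, so free motion turns into vibration: the entropy term alone comes to +11.8 kcal/mol. In the 51 reactions counted for this class the median correction is +10.0 kcal/mol, four in five from +9.1 kcal/mol to +11.7 kcal/mol; here it lies at the lower end of that range. For a further reaction of the class: its electronic barrier plus 10.0 kcal/mol, margin 1.7 kcal/mol: enough in at least four of five counted reactions. Here: 17.1 kcal/mol by the sum, 16.2 kcal/mol by the calculation: 0.9 kcal/mol apart, inside the margin. B3LYP-D3(BJ)/def2-SVP puts this step's electronic barrier too low: on the same geometries ωB97M-V/def2-TZVP gives 14.1 kcal/mol.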